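`C/[CH:10]=[CH:9]/Br.O=[N+]([O-])c1ccc([C:6](=[O:4])[O:3][OH:2])cc1>>C[C@H:10]1[C@H:9](Br)[O:2]1.O=[N+]([O-])c1ccc([C:6]([OH:4])=[O:3])cc1`

`C/[CH:10]=[CH:9]/C.O=[N+]([O-])c1ccc([C:6](=[O:4])[O:3][OH:2])cc1>>C[C@@H:10]1[C@@H:9](C)[O:2]1.O=[N+]([O-])c1ccc([C:6]([OH:4])=[O:3])cc1`

As drawn, from left to right, either reaction is an epoxidation of an alkene by a peracid (the Prilezhaev reaction).

The single change between the two structures is the group on C9: a bromine atom in the bromo member, a methyl group in the methyl member. This group sits directly on a reacting atom: C9 is one end of the alkene double bond and gains a bond to O2. C10, the other alkene carbon, carries a methyl group in both members, and the double bond is drawn trans in both alkenes. The peracid is the same molecule in both members: a benzene ring with a nitro group para to the peroxy acid group, in which C6 is double-bonded to O4 and single-bonded to O3, O3 is bonded to O2, and O2 carries H2. In both reactions O2 passes to the alkene: C10-O2 and C9-O2 form, O2-O3 and O2-H2 break, and H2-O4 forms. C10-C9 drops to a single bond, C6-O4 drops to a single bond, and O3-C6 rises to a double bond. One product is an epoxide, a three-membered ring of two carbons and one oxygen. The epoxide of the bromo member bears bromine on C9 and a methyl group on C10; that of the methyl member bears a methyl group on each of C9 and C10. The other product, the same in both members, is the carboxylic acid of the nitro-substituted ring, with O3 as its carbonyl oxygen and the former H2 on O4.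

One set of geometries, from B3LYP-D3(BJ)/def2-SVP, serves both kinds of energy, and the harmonic frequencies come from there too; at 1.0 kcal/mol or less a gap counts as too close to call; both members' barriers are counted from the separated molecules; the numbers compared are barriers at B3LYP-D3(BJ)/def2-SVP in the gas phase; 298.15 K and 1 atm, ideal gas, are the conditions of the free energies; at the saddle point the two molecules move as one: of two molecules' translation and rotation only one molecule's is left, and the free energy counts that loss where the electronic energy does not. For the bromo member the barrier in electronic energy is 12.2 kcal/mol, for the methyl member it is 7.6 kcal/mol, a gap of 4.6 kcal/mol with the methyl member as the lower. The bromo member's barrier stands at 23.5 kcal/mol and the methyl member's at 18.1 kcal/mol in free energy, a gap of 5.4 kcal/mol with the methyl member as the lower. With the change of the kind of energy the bromo member's barrier moves by +11.3 kcal/mol and the methyl member's by +10.5 kcal/mol; taken as the methyl member's barrier less the bromo member's, the gap is -4.6 kcal/mol in electronic energy and -5.4 kcal/mol in free energy, a move of 0.8 kcal/mol. Across 551 counted pairs of 404 reactions in this class, a barrier's move has a median size of 10.9 kcal/mol, a gap's move one of 0.3 kcal/mol, and eight of ten gaps move by no more than 0.8 kcal/mol; of the 390 pairs whose gap is called in electronic energy, the order in free energy is the same in 361, the reverse in none and too close to call in 29; this pair is among those counted. As for a further pair of this class, the gap in electronic energy carries over to free energy as it is, within 0.8 kcal/mol in eight cases of ten; against a gap's 0.3 kcal/mol, a barrier's own median move is 10.9 kcal/mol: twice as much or more; these numbers are on the change of the kind of energy alone, not on how true the harmonic treatment is. Worked on this pair: a move of 0.8 kcal/mol, within the allowance of 0.8 kcal/mol; the pair's order holds: the methyl member has the lower barrier in electronic energy and in free energy.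

How often such an estimate holds was counted on some computed cases of the class; for further cases it may hold less often.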